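Which ring of atoms carries the bond changes in `COC(=O)[C:2]1=[CH:5][CH:9]=[CH:4]C1.CC(=O)OC[CH:8]=[O:1]>>COC(=O)[C@:2]12C[C@H:4]([CH:9]=[CH:5]1)[C@@H:8](COC(C)=O)[O:1]2`? At the saddle point the reacting atoms form a ring of six atoms: C2, C5, C9, C4, C8 and O1. As drawn, from left to right, this step is a hetero-Diels-Alder reaction of a diene with a heterodienophile.

Before any energy, what can be read off the drawing? Two bonds form: C4-C8 and C2-O1. C8-O1 drops to a single bond. C5-C2 drops to a single bond, C4-C9 drops to a single bond, and C9-C5 rises to a double bond. C2 carries the ester group, and C8 carries the acetoxymethyl group. The saddle point is exo, and s-trans at the carbonyl group on C2.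

A barrier means little until its level is named, so what level stands behind these structures? The saddle point and the minima on both sides were optimised at B3LYP-D3(BJ)/def2-SVP in gas phase, and every other level here is a single point on those structures. Unless something else is named, barriers are counted from the separated molecules and given in electronic energy, in the gas phase, at B3LYP-D3(BJ)/def2-SVP. Two questions are open. How far does the barrier differ from level to level, and in which direction? And what height does each level report?

Begin with an exchange of the basis set alone: what happens at B3LYP-D3(BJ)/6-31G(d)? From B3LYP-D3(BJ)/def2-SVP to B3LYP-D3(BJ)/6-31G(d)//B3LYP-D3(BJ)/def2-SVP the barrier, counted from the separated molecules, moves by 0.3 kcal/mol: the two values count as about the same; both barriers are in electronic energy in the gas phase. Now another functional enters, so what does M06-2X/6-311+G(d,p) do? From B3LYP-D3(BJ)/def2-SVP to M06-2X/6-311+G(d,p)//B3LYP-D3(BJ)/def2-SVP the barrier, counted from the separated molecules, rises by 5.9 kcal/mol; both barriers are in electronic energy in the gas phase. Does the basis set matter at that functional, with M06-2X/def2-TZVP? From B3LYP-D3(BJ)/def2-SVP to M06-2X/def2-TZVP//B3LYP-D3(BJ)/def2-SVP the barrier, counted from the separated molecules, rises by 7.8 kcal/mol; both barriers are in electronic energy in the gas phase. What of PBE0-D3(BJ)/def2-TZVP? From B3LYP-D3(BJ)/def2-SVP to PBE0-D3(BJ)/def2-TZVP//B3LYP-D3(BJ)/def2-SVP the barrier, counted from the separated molecules, rises by 2.5 kcal/mol; both barriers are in electronic energy in the gas phase. One level remains to be checked, ωB97M-V/def2-TZVP. From B3LYP-D3(BJ)/def2-SVP to ωB97M-V/def2-TZVP//B3LYP-D3(BJ)/def2-SVP the barrier, counted from the separated molecules, rises by 5.7 kcal/mol; both barriers are in electronic energy in the gas phase.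

A shift still leaves the height itself unstated, so each height has to be brought in turn. The level of the geometry is the reference, and there the calculation arrives at a barrier that comes to 16.6 kcal/mol in electronic energy above the separated molecules at B3LYP-D3(BJ)/def2-SVP in the gas phase. The exchange of basis set brings a barrier that comes to 16.3 kcal/mol in electronic energy above the separated molecules at B3LYP-D3(BJ)/6-31G(d)//B3LYP-D3(BJ)/def2-SVP in the gas phase. Next in the same order stands a barrier that comes to 22.5 kcal/mol in electronic energy above the separated molecules at M06-2X/6-311+G(d,p)//B3LYP-D3(BJ)/def2-SVP in the gas phase. Then comes a barrier that comes to 24.4 kcal/mol in electronic energy above the separated molecules at M06-2X/def2-TZVP//B3LYP-D3(BJ)/def2-SVP in the gas phase. The following single point yields a barrier that comes to 19.1 kcal/mol in electronic energy above the separated molecules at PBE0-D3(BJ)/def2-TZVP//B3LYP-D3(BJ)/def2-SVP in the gas phase. The last of them brings a barrier that comes to 22.3 kcal/mol in electronic energy above the separated molecules at ωB97M-V/def2-TZVP//B3LYP-D3(BJ)/def2-SVP in the gas phase.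

One end of the path is still unexamined: how do the two sides of the step stand against each other at each of these levels? For the level of the geometry, the calculation reports a reaction energy of -5.6 kcal/mol in electronic energy between the separate, relaxed molecules of the two sides at B3LYP-D3(BJ)/def2-SVP in the gas phase. The single points, in the same order, begin with a reaction energy of -5.5 kcal/mol in electronic energy between the separate, relaxed molecules of the two sides at B3LYP-D3(BJ)/6-31G(d)//B3LYP-D3(BJ)/def2-SVP in the gas phase. Next stands a reaction energy of -6.6 kcal/mol in electronic energy between the separate, relaxed molecules of the two sides at M06-2X/6-311+G(d,p)//B3LYP-D3(BJ)/def2-SVP in the gas phase. After it come a reaction energy of -4.9 kcal/mol in electronic energy between the separate, relaxed molecules of the two sides at M06-2X/def2-TZVP//B3LYP-D3(BJ)/def2-SVP in the gas phase and a reaction energy of -7.1 kcal/mol in electronic energy between the separate, relaxed molecules of the two sides at PBE0-D3(BJ)/def2-TZVP//B3LYP-D3(BJ)/def2-SVP in the gas phase. The last single point yields a reaction energy of -7.4 kcal/mol in electronic energy between the separate, relaxed molecules of the two sides at ωB97M-V/def2-TZVP//B3LYP-D3(BJ)/def2-SVP in the gas phase.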